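Take nothing on trust: what does the drawing itself show? On the ring of `COC(=O)[c:11]1[n:10][n:4][cH:3][n:7][n:6]1`, C11 bears the ester group and C3 bears a hydrogen. On the alkyne `COC[C:8]#[CH:2]`, C8 bears the methoxymethyl group and C2 is the terminal carbon with its hydrogen. The whole step is drawn as `COC(=O)[c:11]1[n:10][n:4][cH:3][n:7][n:6]1.COC[C:8]#[CH:2]>>COC[C:8]1=[CH:2][C@@H:3]2[N:4]=[N:10][C@@:11]1(C(=O)OC)[N:6]=[N:7]2`. The step drawn here, read from left to right, is a Diels-Alder reaction of an azine with an alkyne. Two bonds form: C11-C8 and C3-C2. In the drawn product, C8-C2 is a double bond, and N6-N7 and N10-N4 are double bonds as well.

The forecaster mistakenly judged that the ester group would make C11 the most electrophilic ring carbon (a π acceptor does that to the far carbon, here C3), but it thought C3 would be easier to reach. The forecaster reasoned that C2 would donate electrons best, since C8 with its methoxymethyl group would bear positive character better. It expected C3-C2 to change before C11-C8, since that second pairing would bring the ester and methoxymethyl groups side by side. The forecaster pictured a central transition state with both new bonds partly made. The forecaster concluded that the path would run in one stage, with no intermediate on the way. The forecaster thought an alkyne a stiff partner and the ring with one ester moderately activated, and it judged the barrier on those two grounds.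

Each of these claims must now face numbers. Here the level is B3LYP-D3(BJ)/def2-SVP in the gas phase, energies are told in electronic energy and a barrier is measured from the complex of the two partners, save where something else is named. The bond orders are of Wiberg's kind, in the IAO basis.

Where does the transition state lie? The transition state lies at 39% of the stretch of the path in which the bonds change. How far apart do C11-C8 and C3-C2 stand there? 39% of the way along the stretch of the path in which the bonds change, the electronic energy at B3LYP-D3(BJ)/def2-SVP in the gas phase lies 18.2 kcal/mol above the complex of the two partners; C11-C8 measures 2.37 Å (bond order 0.24), C3-C2 measures 2.06 Å (0.38). On its position, the blind forecast that the transition state would be central does not hold: the two forming bonds have made 30% of their change in bond order at the transition state, on average: by that measure (under 40% early, over 60% late) it is early; where it lies on the way, in per cent of the stretch, is another measure.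

Do C3-C2 and C11-C8 change together or one after the other? The blind forecast that C3-C2 would change before C11-C8 along the path has the numbers leaning for it: they put C3-C2 ahead, though not by enough on every measure for a firm call.

And how many stages are there? The forecast that the path would run in one stage holds: the path runs in one stage.

How high is the climb to that saddle point? The calculation gives a barrier of 21.0 kcal/mol at ωB97M-V/def2-TZVP//B3LYP-D3(BJ)/def2-SVP in the gas phase, in electronic energy, above the complex of the two partners. Beside it stands a barrier of 18.2 kcal/mol at B3LYP-D3(BJ)/def2-SVP in the gas phase, in electronic energy, above the complex of the two partners. The blind forecast of 19.0 kcal/mol for the barrier in electronic energy above the complex of the two partners at B3LYP-D3(BJ)/def2-SVP in the gas phase proved 0.8 kcal/mol too high, which counts as a hit.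

What has become of C11-C8 and C3-C2 further along? 98% of the way along the stretch of the path in which the bonds change, the electronic energy at B3LYP-D3(BJ)/def2-SVP in the gas phase lies 28.9 kcal/mol below the complex of the two partners; C11-C8 measures 1.62 Å (bond order 0.92), C3-C2 measures 1.52 Å (1.00). The point at 98% of that stretch is not the path's end: its energy stands 5.7 kcal/mol above the minimum at the product end of the path. The step as a whole comes out at a -34.6 kcal/mol reaction energy at B3LYP-D3(BJ)/def2-SVP in the gas phase, in electronic energy, between the minima at the two ends of the path.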